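Start from the central carbon of `CC(=O)OC[C:8](COC(C)=O)=[O+:5][O-:3]`. C8 carries two identical arms, and each arm is a methylene group whose carbon is bonded to the oxygen of an acetate ester. C8 has no hydrogen on it. Its third neighbour is O5, drawn with a double bond to C8 and a formal positive charge. O5 is bonded in turn to O3, the terminal oxygen, which has a formal negative charge and no other neighbour. So the ester groups stand on the methylene carbons next to C8, and the atoms directly on C8 are two carbons and one oxygen. The partner is water, `[OH2:4]`, with O4 bonded to H4 and to a further hydrogen that has no label.

The whole step as drawn is `CC(=O)OC[C:8](COC(C)=O)=[O+:5][O-:3].[OH2:4]>>CC(=O)OC[C:8](COC(C)=O)([O:5][OH:3])[OH:4]`.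

As drawn, from left to right, this step is a gas-phase addition of the O-H bond of a single water or alcohol molecule across a carbonyl oxide.

Reading the two sides against each other: two molecules go in, one comes out, two bonds form and one breaks. C8-O4 forms, so the water oxygen ends up on C8. O4-H4 breaks and O3-H4 forms, so H4 passes from the water oxygen to the terminal oxygen of the carbonyl oxide. C8-O4 and O3-H4 both join the two molecules, while O4-H4 lies inside the water. C8-O5 drops to a single bond. The oxygen-oxygen bond is drawn on both sides, and in the product `CC(=O)OC[C:8](COC(C)=O)([O:5][OH:3])[OH:4]` it is part of a hydroperoxy group on C8. O4 keeps its unnamed hydrogen and stands there as a hydroxyl group. C8 goes from three neighbours to four: O4, O5 and the two methylene carbons. Both formal charges of the carbonyl oxide are gone from the product. The acetate ester groups and their methylene links are drawn alike on both sides, so the drawing shows no change in any of their bonds.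

That leaves two questions for my notes: how far have the three forming and breaking bonds come at the saddle point, and where does this step stand among its like?

A bond's progress is the share made of its change in Wiberg bond order from end to end of the path; the energies, electronic, in the gas phase, at B3LYP-D3(BJ)/def2-SVP, count from the complex of the two partners.

7.9 kcal/mol is the barrier, -33.1 kcal/mol the reaction energy.

At the saddle point C8-O4 measures 2.03 Å (bond order 0.32), O3-H4 measures 1.46 Å (bond order 0.28) and O4-H4 measures 1.08 Å (bond order 0.61).

There the three forming and breaking bonds have come 26% of their way on the mean; in its class, 79 steps computed alike, the median is 27% and eight of ten lie between 20% and 32%: this step lies inside that span.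

Halved at the median of their reaction energies, -31.0 kcal/mol, these steps show a median of 23% at the saddle points of the more downhill half and of 29% in the other half: in this class the bonds have come less far at the saddle points of the more downhill steps; this step is of the more downhill half.

Beside two other classes computed alike, from the most downhill on, each with its median reaction energy and the median of how far the bonds have come at its saddle points: a 1,3-dipolar cycloaddition of an azomethine imine to an alkene, 126 steps: -37.4 kcal/mol, 31%; this step's class, 79 steps: -31.0 kcal/mol, 27%; a 1,3-dipolar cycloaddition of nitrous oxide to an alkene, 79 steps: +0.9 kcal/mol, 42%.

A next step of this step's class has 7 points to allow for around the class's median: eight of ten or more of its steps keep within that; less far the more downhill that next step is. At the more reliable ωB97M-V/def2-TZVP the median reaction energy for the 1,3-dipolar cycloaddition of nitrous oxide to an alkene would be about -5 kcal/mol in place of +0.9 kcal/mol, so over half of the steps counted for it are downhill, not uphill.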